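`CC(C)/[C:9](C)=[S+:2]/[O-:6].N#C[C:5]#[C:8]C#N>>CC(C)[C@@:9]1(C)[S:2][O:6][C:8](C#N)=[C:5]1C#N`

`C/[C:9](CC#N)=[S+:2]\[O-:6].N#C[C:5]#[C:8]C#N>>C[C@:9]1(CC#N)[S:2][O:6][C:8](C#N)=[C:5]1C#N`

As drawn, from left to right, either reaction is a 1,3-dipolar cycloaddition of a sulfine (a thiocarbonyl oxide) to an alkyne.

Same in both: the alkyne partner, with C5 and C8 as its triple-bonded carbons and one cyano group on each, and the sulfine core, where C9 is double-bonded to S2 and S2 carries O6, drawn with a formal plus on S2 and a formal minus on O6. C9 also carries a methyl group in both. Two bonds form in each reaction: C9-C5 and O6-C8. No bond is drawn as breaking. C9-S2 drops to a single bond, and C5-C8 goes from triple to double. The one change is the second group on C9: the isopropyl member has an isopropyl group there, the cyanomethyl member a cyanomethyl group, which is a methylene carrying a cyano group. So the varied group sits directly on a reacting atom, one that gains the new bond to C5. Each product is a neutral five-membered ring running C9, S2, O6, C8, C5. C8 and C5 are joined by a double bond there, each still with its cyano group. C9 is now a stereocentre with four single bonds: to S2, to C5, to the methyl group and to the varied group.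

A barrier means, for both members, the height above the separated molecules; both kinds of energy are computed on one set of geometries, optimised at B3LYP-D3(BJ)/def2-SVP, with the harmonic frequencies from there; every barrier below is computed at B3LYP-D3(BJ)/def2-SVP in the gas phase; a gap is called only where it is larger than 1.0 kcal/mol; zero-point-corrected means that the zero-point energy of the harmonic vibrations is added to the electronic energy.

In electronic energy the calculation gives 7.7 kcal/mol for the isopropyl member and 10.3 kcal/mol for the cyanomethyl member; between the two lies a gap of 2.6 kcal/mol, the isopropyl member being the lower.

In the zero-point-corrected energy the barrier is 8.4 kcal/mol for the isopropyl member and 10.8 kcal/mol for the cyanomethyl member; the gap is 2.4 kcal/mol, and the lower barrier is the isopropyl member's.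

The isopropyl member's barrier moves by +0.7 kcal/mol from electronic energy to the zero-point-corrected energy, the cyanomethyl member's by +0.5 kcal/mol: the gap (the cyanomethyl member's barrier less the isopropyl member's) goes from +2.6 kcal/mol to +2.4 kcal/mol and so moves by 0.2 kcal/mol.

Among 562 counted pairs that 457 reactions of the class form, barriers move by 1.0 kcal/mol in the median, gaps by 0.1 kcal/mol, each taken without its sign; in eight of ten pairs the gap moves by 0.3 kcal/mol at most; the order that is called in electronic energy, in 276 pairs, stands in the zero-point-corrected energy in 256, is turned round in none and is too close to call in 20; this pair is among those counted.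

For a further pair of this class, carry the gap over from electronic energy to the zero-point-corrected energy unchanged and allow 0.3 kcal/mol, which covers eight cases of ten; against a gap's 0.1 kcal/mol, a barrier's own median move is 1.0 kcal/mol: twice as much or more; these numbers leave aside how near the harmonic treatment comes to the truth.

For this pair the gap's move is 0.2 kcal/mol: within the 0.3 kcal/mol that covers eight cases of ten; the order of the two holds, with the isopropyl member the lower in electronic energy as in the zero-point-corrected energy.

How often such an estimate holds was counted on some computed cases of the class; for further cases it may hold less often.

The def2-SVP basis is too small for the bonds of oxidised sulfur. Outside that comparison, on the same geometries, the more reliable ωB97M-V/def2-TZVP gives electronic barriers of 16.9 kcal/mol for the isopropyl member and 19.3 kcal/mol for the cyanomethyl member.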